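Question: what does "the barrier" mean for the ring closure between `[CH2:9]=[CH:7]/[CH:6]=[CH:8]/C#N` and `CC(C)[CH:5]=[O:4]`, and how high is it in each way of quoting it?

As drawn, C8 carries the cyano group and is one end of the four-carbon chain C8, C6, C7, C9, whose other end, C9, is a plain methylene. In the aldehyde, C5 bears the isopropyl group and is doubly bonded to O4. In the product `CC(C)[C@H:5]1[O:4][CH2:9][CH:7]=[CH:6][C@@H:8]1C#N`, C8-C5 forms and C9-O4 forms. C8-C6, C7-C9 and C5-O4 each drop to a single bond, and C6-C7 rises to a double bond. The reacting atoms form a ring of six at the exo transition state.

The forecaster reasoned that the cyano group drains the diene of electron density and that a plain aliphatic aldehyde is only a weak electrophile. It reasoned that neither partner is activated toward the other, so the climb should exceed that of an all-carbon cycloaddition of like partners. The forecaster expected energy to be released, since pi bonds are traded for sigma bonds. The forecaster thought that the loss of a strong carbon-oxygen pi bond and of the conjugation between the cyano group and the alkene would limit that release.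

For the convention, the level is ωB97M-V/def2-TZVP//B3LYP-D3(BJ)/def2-SVP in the gas phase and the energies are given in electronic energy, unless something else is named; a barrier is counted from the separated molecules. The saddle point then stands for a 26.4 kcal/mol barrier in electronic energy above the separated molecules at ωB97M-V/def2-TZVP//B3LYP-D3(BJ)/def2-SVP in the gas phase. On this number, the blind forecast of 26.0 kcal/mol for the barrier in electronic energy above the separated molecules at ωB97M-V/def2-TZVP//B3LYP-D3(BJ)/def2-SVP in the gas phase came out 0.4 kcal/mol too low, which counts as a hit. The blind forecast of -17.0 kcal/mol for the reaction energy in electronic energy between the separate, relaxed molecules of the two sides at ωB97M-V/def2-TZVP//B3LYP-D3(BJ)/def2-SVP in the gas phase came out 7.5 kcal/mol too high.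

Now the kind of energy. With vibrations included, going from electronic energy to electronic energy with zero-point energy at B3LYP-D3(BJ)/def2-SVP in the gas phase raises the barrier, counted from the separated molecules, by 2.4 kcal/mol. For the thermal step, going from electronic energy to enthalpy at B3LYP-D3(BJ)/def2-SVP in the gas phase raises the barrier, counted from the separated molecules, by 1.3 kcal/mol. The free energy of activation is the difference in Gibbs energy between the transition state and the starting molecules, with thermal and entropic terms included at a chosen temperature and standard state. The calculation gives a 42.3 kcal/mol barrier in free energy (harmonic, 1 atm) above the separated molecules at ωB97M-V/def2-TZVP//B3LYP-D3(BJ)/def2-SVP in the gas phase. The other treatment of the soft vibrations yields a 42.8 kcal/mol barrier in free energy (low modes after Grimme, 1 atm) above the separated molecules at ωB97M-V/def2-TZVP//B3LYP-D3(BJ)/def2-SVP in the gas phase. The other standard state leaves a 40.9 kcal/mol barrier in free energy (low modes after Grimme, 1 M) above the separated molecules at ωB97M-V/def2-TZVP//B3LYP-D3(BJ)/def2-SVP in the gas phase.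

Next the level of theory: with the saddle point and the minima on both sides kept as optimised at B3LYP-D3(BJ)/def2-SVP, the barrier in electronic energy above the separated molecules in the gas phase comes to 21.3 kcal/mol at B3LYP-D3(BJ)/def2-SVP, 22.8 kcal/mol at M06-2X/6-31G(d), 26.0 kcal/mol at M06-2X/def2-TZVP, 27.1 kcal/mol at ωB97X-D/6-311+G(d,p) and 26.4 kcal/mol at ωB97M-V/def2-TZVP.

Finally the medium. For the polar solvent, going from the gas phase to the SMD (solvation model based on density) continuum model of acetonitrile at B3LYP-D3(BJ)/def2-SVP, in electronic energy, raises the barrier, counted from the separated molecules, by 1.8 kcal/mol. For the other one, going from the gas phase to the SMD (solvation model based on density) continuum model of toluene at B3LYP-D3(BJ)/def2-SVP, in electronic energy, raises the barrier, counted from the separated molecules, by 1.5 kcal/mol.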